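`[CH:5]#[N+:9][NH-:1].CC(C)O[CH:3]=[C:8](C)C`

Five atoms, C5, N9, N1, C8 and C3, make up the ring in which the bonds change in the step `[CH:5]#[N+:9][NH-:1].CC(C)O[CH:3]=[C:8](C)C>>CC(C)O[C@@H:3]1[CH:5]=[N:9][NH:1][C:8]1(C)C`. As drawn, from left to right, this step is a 1,3-dipolar cycloaddition of a nitrile imine to an alkene.

What must change? On the left, C5 is triply bonded to N9, which carries a positive formal charge, and N9 is joined to N1, which carries a negative one. In the other molecule, C3 bears the oxygen of an isopropoxy group, C8 bears two methyl groups, and the two carbons share a double bond. Two bonds form, C5-C3 and N1-C8. C3-C8 drops to a single bond, and C5-N9 is drawn as a double bond in the product. How high is the barrier to all this? Does it stay one number when the kind of energy changes, and when the count starts somewhere else?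

For the energies that come, the level is ωB97M-V/def2-TZVP//B3LYP-D3(BJ)/def2-SVP in the gas phase, the energies are given in electronic energy and a barrier is counted from the separated molecules, unless something else is named. The step has a barrier that comes to 12.5 kcal/mol in electronic energy above the separated molecules at ωB97M-V/def2-TZVP//B3LYP-D3(BJ)/def2-SVP in the gas phase.

What happens when the molecules are allowed their vibrations? Zero-point energy is the vibrational energy that a molecule keeps even at absolute zero. Including it, the calculation arrives at a barrier that comes to 13.8 kcal/mol in electronic energy with zero-point energy above the separated molecules at ωB97M-V/def2-TZVP//B3LYP-D3(BJ)/def2-SVP in the gas phase.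

And with the thermal terms of enthalpy? The step then has a barrier that comes to 13.1 kcal/mol in enthalpy above the separated molecules at ωB97M-V/def2-TZVP//B3LYP-D3(BJ)/def2-SVP in the gas phase.

The next question is free energy, with every vibration treated as harmonic. Here the same saddle point stands at a barrier that comes to 25.6 kcal/mol in free energy (harmonic, 1 atm) above the separated molecules at ωB97M-V/def2-TZVP//B3LYP-D3(BJ)/def2-SVP in the gas phase.

Does the handling of the low modes matter? Treating them after Grimme, the calculation reaches a barrier that comes to 25.9 kcal/mol in free energy (low modes after Grimme, 1 atm) above the separated molecules at ωB97M-V/def2-TZVP//B3LYP-D3(BJ)/def2-SVP in the gas phase.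

What remains is the standard state, with a fixed concentration in place of a fixed pressure. The harmonic treatment now yields a barrier that comes to 23.8 kcal/mol in free energy (harmonic, 1 M) above the separated molecules at ωB97M-V/def2-TZVP//B3LYP-D3(BJ)/def2-SVP in the gas phase. The Grimme treatment yields a barrier that comes to 24.0 kcal/mol in free energy (low modes after Grimme, 1 M) above the separated molecules at ωB97M-V/def2-TZVP//B3LYP-D3(BJ)/def2-SVP in the gas phase.

Every one of these numbers starts from the separated molecules. What if the count starts from the complex of the two instead? The saddle point then has a barrier that comes to 18.4 kcal/mol in electronic energy above the complex of the two partners at ωB97M-V/def2-TZVP//B3LYP-D3(BJ)/def2-SVP in the gas phase. With the low modes after Grimme, the same saddle point has a barrier that comes to 20.1 kcal/mol in free energy (low modes after Grimme, 1 atm) above the complex of the two partners at ωB97M-V/def2-TZVP//B3LYP-D3(BJ)/def2-SVP in the gas phase.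

How far apart do the two zeros lie? Counted from the complex of the two partners the barrier in electronic energy at B3LYP-D3(BJ)/def2-SVP in the gas phase is 8.5 kcal/mol higher than counted from the separated molecules. The depth of the complex is no sharp number here: in a double-zeta basis close partners borrow each other's basis functions, and that lowers both the complex and the transition state by a few kcal/mol against the separated molecules.

Where does the step lead? The product is `CC(C)O[C@@H]1C=NNC1(C)C`, with a five-membered ring. The path has a -50.0 kcal/mol reaction energy in electronic energy between the minima at the two ends of the path at B3LYP-D3(BJ)/def2-SVP in the gas phase. The calculation also finds a -58.9 kcal/mol reaction energy in electronic energy between the minima at the two ends of the path at ωB97M-V/def2-TZVP//B3LYP-D3(BJ)/def2-SVP in the gas phase.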